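`N#Cc1cccc(/[CH:1]=[CH:6]/[CH2:3][B:8]2OCCO2)c1`

Start with what sits where. C1 carries the aryl ring, with its cyano group meta to the chain. C6 is a plain alkene carbon, and C3 is a methylene end that holds the boron B8. That boron is tied through two oxygens into a cyclic diol ester. Here is the step as drawn: `N#Cc1cccc(/[CH:1]=[CH:6]/[CH2:3][B:8]2OCCO2)c1>>N#Cc1cccc([C@@H:1]([CH:6]=[CH2:3])[B:8]2OCCO2)c1`. Reading across, B8-C3 breaks, B8-C1 forms, C3-C6 rises to a double bond and C6-C1 drops to a single bond. As drawn, from left to right, this step is a 1,3-borotropic shift of an allylboron compound.

How high would the climb be, judging from the structures alone? The forecaster reasoned that the two oxygens would feed their lone pairs into the empty boron orbital. That should leave boron a weak acceptor, and the pi system would need squeezing before the new bond could form. Both effects should push the barrier up. The forecaster judged the help from the aryl ring on C1 to be small, since a meta cyano group would act only inductively.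

For the energies that follow, the level is ωB97M-V/def2-TZVP//B3LYP-D3(BJ)/def2-SVP in the gas phase and the energies are given in electronic energy, unless something else is named; a barrier is counted from the reactant at its lowest located minimum. The calculation gives a 40.4 kcal/mol barrier in electronic energy above the reactant at its lowest located minimum at ωB97M-V/def2-TZVP//B3LYP-D3(BJ)/def2-SVP in the gas phase. The blind forecast of 33.0 kcal/mol for the barrier in electronic energy above the reactant at its lowest located minimum at ωB97M-V/def2-TZVP//B3LYP-D3(BJ)/def2-SVP in the gas phase lies 7.4 kcal/mol under the calculated value.

A chemist picking a method will want to see the same structures under other functionals. On the geometries optimised at B3LYP-D3(BJ)/def2-SVP, the saddle point's and those of the minima on both sides, the barrier in electronic energy above the reactant at its lowest located minimum in the gas phase comes to 41.8 kcal/mol at B3LYP-D3(BJ)/def2-SVP, 38.5 kcal/mol at M06-2X/6-311+G(d,p), 38.7 kcal/mol at PBE0-D3(BJ)/def2-TZVP and 40.4 kcal/mol at ωB97M-V/def2-TZVP. Taking the first of the two shifts, going from B3LYP-D3(BJ)/def2-SVP to M06-2X/6-311+G(d,p)//B3LYP-D3(BJ)/def2-SVP, in electronic energy in the gas phase, lowers the barrier, counted from the reactant at its lowest located minimum, by 3.3 kcal/mol. Likewise, going from B3LYP-D3(BJ)/def2-SVP to PBE0-D3(BJ)/def2-TZVP//B3LYP-D3(BJ)/def2-SVP, in electronic energy in the gas phase, lowers the barrier, counted from the reactant at its lowest located minimum, by 3.1 kcal/mol.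

Now to where the step leads. The forecaster reasoned that the product would lose the conjugation between the ring and the double bond. A secondary benzylic bond to boron should win back part of that cost. The step should therefore end uphill, with the branched isomer expected to be the less stable one.

The path ends with a reaction energy in electronic energy between the minima at the two ends of the path at ωB97M-V/def2-TZVP//B3LYP-D3(BJ)/def2-SVP in the gas phase that comes to 4.2 kcal/mol. The geometry level gives a reaction energy in electronic energy between the minima at the two ends of the path at B3LYP-D3(BJ)/def2-SVP in the gas phase that comes to 5.7 kcal/mol. The separated molecules show a reaction energy in electronic energy between the separate, relaxed molecules of the two sides at ωB97M-V/def2-TZVP//B3LYP-D3(BJ)/def2-SVP in the gas phase that comes to 4.2 kcal/mol. The blind forecast of 4.0 kcal/mol for the reaction energy in electronic energy between the separate, relaxed molecules of the two sides at ωB97M-V/def2-TZVP//B3LYP-D3(BJ)/def2-SVP in the gas phase lies 0.2 kcal/mol under the calculated value and counts as a hit.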